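We start with what hangs where in the drawing: `CC[C:7](=[O:9])[C:6]1=[C:5]([CH3:8])CCCC1>>CC/[C:7]([OH:9])=[C:6]1\CCCC[C:5]1=[CH2:8]`. C5 carries the methyl carbon C8, and C6, its neighbour across the ring double bond, carries the carbonyl carbon C7. C7 holds O9 and an ethyl group. The ring in the drawing is six-membered and all carbon. H8 starts on C8 and has to end on O9. So H8-C8 breaks and H8-O9 forms. Along the chain between them, C8-C5 and C6-C7 each rise to a double bond, while C5-C6 and C7-O9 each drop to a single bond.

The step drawn here, read from left to right, is a [1,5] sigmatropic shift of hydrogen from a methyl group, cis to the carbonyl group, to the oxygen of an enone or enal, giving a dienol.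

What would someone at this board guess from the structures alone? The forecaster reasoned that the hydrogen must bridge two atoms that are poorly placed for it. It reasoned that the enone must twist slightly to bring the methyl hydrogen near the oxygen. The forecaster thought that these two demands should push the barrier up. The forecaster reasoned that oxygen as the acceptor should ease the climb relative to an all-carbon shift. That relief was expected to come from a polarized transition state, with partial negative charge on oxygen and partial positive character at C8.

For the end of the step, the forecaster reasoned that a carbon-oxygen double bond is traded for a carbon-carbon double bond, with an oxygen-hydrogen bond replacing a carbon-hydrogen bond. It thought this exchange should cost energy, like a simple keto to enol conversion. The forecaster expected the new conjugated diene and the conjugated enol hydroxyl to pay back part of that cost. It expected the step to stay uphill on balance.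

Now we want numbers on the board, and we need a convention: energies are given in electronic energy at ωB97M-V/def2-TZVP//B3LYP-D3(BJ)/def2-SVP in the gas phase and a barrier is counted from the reactant at its lowest located minimum, unless something else is named. The calculation places the saddle point at a barrier that comes to 31.3 kcal/mol above the reactant at its lowest located minimum, in electronic energy at ωB97M-V/def2-TZVP//B3LYP-D3(BJ)/def2-SVP in the gas phase. For the climb itself, the blind forecast of 37.0 kcal/mol for the barrier in electronic energy above the reactant at its lowest located minimum at ωB97M-V/def2-TZVP//B3LYP-D3(BJ)/def2-SVP in the gas phase lies 5.7 kcal/mol over the calculated value.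

Let us go through the kinds of energy one at a time. With zero-point energy in place, we write a barrier that comes to 28.5 kcal/mol above the reactant at its lowest located minimum, in electronic energy with zero-point energy at ωB97M-V/def2-TZVP//B3LYP-D3(BJ)/def2-SVP in the gas phase. The enthalpy of activation is the enthalpy difference between the saddle point and the reactant, which is the electronic energy difference corrected for zero-point and thermal vibrational energy. On the board that entry is a barrier that comes to 27.8 kcal/mol above the reactant at its lowest located minimum, in enthalpy at ωB97M-V/def2-TZVP//B3LYP-D3(BJ)/def2-SVP in the gas phase. Free energy in its harmonic form brings a barrier that comes to 29.5 kcal/mol above the reactant at its lowest located minimum, in free energy (harmonic, 1 atm) at ωB97M-V/def2-TZVP//B3LYP-D3(BJ)/def2-SVP in the gas phase. With the molar standard state, we have a barrier that comes to 29.5 kcal/mol above the reactant at its lowest located minimum, in free energy (harmonic, 1 M) at ωB97M-V/def2-TZVP//B3LYP-D3(BJ)/def2-SVP in the gas phase. The treatment of the low modes brings us to a barrier that comes to 29.2 kcal/mol above the reactant at its lowest located minimum, in free energy (low modes after Grimme, 1 atm) at ωB97M-V/def2-TZVP//B3LYP-D3(BJ)/def2-SVP in the gas phase. Its molar partner is a barrier that comes to 29.2 kcal/mol above the reactant at its lowest located minimum, in free energy (low modes after Grimme, 1 M) at ωB97M-V/def2-TZVP//B3LYP-D3(BJ)/def2-SVP in the gas phase.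

Now for where the step leads. We note a 16.2 kcal/mol reaction energy between the minima at the two ends of the path, in electronic energy at ωB97M-V/def2-TZVP//B3LYP-D3(BJ)/def2-SVP in the gas phase. We also note a 16.9 kcal/mol reaction energy between the minima at the two ends of the path, in electronic energy at B3LYP-D3(BJ)/def2-SVP in the gas phase. The calculation closes with an 11.1 kcal/mol reaction energy between the reactant and the product, each at its lowest located minimum, in electronic energy at ωB97M-V/def2-TZVP//B3LYP-D3(BJ)/def2-SVP in the gas phase. The blind forecast of 10.0 kcal/mol for the reaction energy in electronic energy between the reactant and the product, each at its lowest located minimum at ωB97M-V/def2-TZVP//B3LYP-D3(BJ)/def2-SVP in the gas phase lies 1.1 kcal/mol under the calculated value and counts as a hit.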